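`C[n:2]1[n:4][n:8][c:6](-c2ccccc2-c2ccccc2Cl)[n:1]1`

A methyl group sits on N2 and an aryl group sits on C6 in the reaction as drawn: `C[n:2]1[n:4][n:8][c:6](-c2ccccc2-c2ccccc2Cl)[n:1]1>>C[N-:2][N+:1]#[C:6]c1ccccc1-c1ccccc1Cl.[N:4]#[N:8]`. The step drawn here, read from left to right, is a loss of dinitrogen from a 2,5-disubstituted tetrazole to a nitrile imine.

The ring of the reactant has five members, four nitrogen atoms and one carbon, and it runs N2, N4, N8, C6, N1 and back to N2. N2 is bonded to three atoms: the methyl carbon, N4 and N1. N4, N8 and N1 carry no substituent. C6 is the one ring carbon; it stands between N8 and N1 and carries an inner benzene ring. That inner ring bears an outer benzene ring on the carbon next to the one bonded to C6, and the outer ring has a chlorine atom on the carbon next to its link with the inner ring. Neither benzene ring takes part in the bond changes as drawn.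

Two ring bonds break, C6-N8 and N2-N4. These are the two bonds that hold the pair N4 and N8 in the ring, so that pair leaves as dinitrogen, `[N:4]#[N:8]`, and N4-N8 ends as its triple bond. No new bond joins atoms that were apart in the reactant. The other three ring atoms stay joined as an open chain, `C[N-:2][N+:1]#[C:6]c1ccccc1-c1ccccc1Cl`. New in it are the triple bond C6-N1, a positive formal charge on N1 and a negative formal charge on N2, which keeps its methyl group, while C6 keeps its aryl group.

Geometries from B3LYP-D3(BJ)/def2-SVP; on them electronic energies in the gas phase, barriers from the reactant at its lowest located minimum. At B3LYP-D3(BJ)/def2-SVP this step's barrier is 42.0 kcal/mol, at B3LYP-D3(BJ)/def2-TZVP 38.6 kcal/mol: a move by -3.4 kcal/mol. The class's own record, 171 steps computed alike: a median move of -3.5 kcal/mol, eight of ten from -3.8 kcal/mol to -3.1 kcal/mol: this step lies inside that span. For a next step of this class computed alike: add the class's median to the barrier at B3LYP-D3(BJ)/def2-SVP and allow for 0.4 kcal/mol: in eight of ten or more of these steps the sum lay that near the barrier at B3LYP-D3(BJ)/def2-TZVP. For this step too the sum came within the allowance: 38.5 kcal/mol, 0.1 kcal/mol from its barrier at B3LYP-D3(BJ)/def2-TZVP; with nothing added the two barriers lie 3.4 kcal/mol apart; this step is itself among the 171 steps counted.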